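The question is which bonds change in the step `C[C@H:6]1[CH:4]=[C:8](c2ncco2)[CH2:1][C:5]1=[O:7]>>C/[CH:6]=[CH:4]\[C:8](c1ncco1)=[CH2:1].[C-:5]#[O+:7]` and how high its barrier is.

The reactant `C[C@H:6]1[CH:4]=[C:8](c2ncco2)[CH2:1][C:5]1=[O:7]` is a ketone in a five-membered ring. The carbonyl carbon C5 carries O7 and has two ring neighbours, C6 and C1. C6 bears a methyl group and a hydrogen and is the one stereocentre of the molecule, while C1 is a methylene. Each neighbour is bonded on to one end of the ring double bond between C4 and C8: C6 to C4, and C1 to C8. C4 bears a hydrogen. C8 bears the oxazole ring, joined through the carbon between that ring's nitrogen and oxygen. The ring double bond thus lies across the ring from the carbonyl group.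

The right side of the arrow holds two species, the open-chain diene `[CH2:1]=[C:8](/[CH:4]=[CH:6]\C)c1ncco1` and carbon monoxide `[C-:5]#[O+:7]`. Carbon monoxide is C5 and O7, and C5 has to lose both of its ring neighbours. C6-C5 breaks and C1-C5 breaks in the same step, and no bond forms. Counting the bonds in the diene gives the rest: C6-C4 rises to a double bond, C8-C1 rises to a double bond, and C4-C8 drops to a single bond. C5-O7 is a double bond in the ketone and a triple bond in the product. The chain of the diene runs C1, C8, C4, C6, with a terminal methylene at C1, the oxazole ring on C8 and the methyl group on C6. As drawn, the methyl group and C8 stand on the same side of the C6-C4 double bond, and the stereocentre at C6 is gone. The oxazole ring appears unchanged on both sides of the arrow.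

Each number in a solvent rests on single points at the gas-phase geometries, in electronic energy at B3LYP-D3(BJ)/def2-SVP, and is set against the gas phase; the barrier is counted from the minimum at the reactant end of the path; up to 0.5 kcal/mol counts as about the same. The calculation gives the step a barrier of 56.6 kcal/mol in the gas phase. In the conductor-like model acetonitrile raises the barrier by 2.1 kcal/mol and toluene raises it by 1.2 kcal/mol. In SMD acetonitrile raises the barrier by 3.5 kcal/mol and toluene raises it by 2.7 kcal/mol. For toluene SMD leaves the barrier 1.5 kcal/mol above the conductor-like model's, the larger of the two gaps between the models. Charges are IAO charges. The labelled atoms are, as drawn, the ring carbons C1, C4, C5, C6 and C8 and the carbonyl oxygen O7; at them C6-C5 and C1-C5 break, C6-C4 rises to a double bond, C8-C1 rises to a double bond, C4-C8 drops to a single bond, and C5-O7 ends as the triple bond of carbon monoxide. Signs aside, the labelled atoms bear 0.41 e less charge at the transition state than at the reactant end of the path. Of every 100 steps computed alike whose labelled atoms bear over 0.10 e less charge, signs aside, at the transition state, acetonitrile in the conductor-like model lowers the barrier in 31, leaves it about the same in 35 and raises it in 34: this step is one of the 34 with the higher barrier; in SMD acetonitrile raises this step's barrier.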